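`CC/[N:7]=[C:2](\C)[N:6](C)[C:3](=O)c1ccncc1`

C3-N7 to make and C3-N6 to break, in this step: `CC/[N:7]=[C:2](\C)[N:6](C)[C:3](=O)c1ccncc1>>CC[N:7](/[C:2](C)=[N:6]/C)[C:3](=O)c1ccncc1`. The step drawn here, read from left to right, is a 1,3-shift of an acyl group between the two nitrogens of an amidine.

Reactant to begin with. C2 is the amidine carbon: it carries a methyl group, a double bond to N7 and a single bond to N6. N7 bears an ethyl group as its one substituent beyond C2. N6 has three bonds, to C2, to a methyl group and to C3. C3 is a carbonyl carbon, and its remaining bond goes to a pyridine ring. That ring has six atoms, one of them nitrogen, and it is joined to the carbonyl through the carbon opposite that nitrogen. Across the double bond of the reactant, the ethyl group on N7 stands trans to N6.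

Now the product, an isomer of the reactant. C3 passes from N6 to N7, taking its oxygen and its pyridine ring along. N6-C2 rises to a double bond and C2-N7 drops to a single bond. N7 ends up with three bonds, to the ethyl group, to C2 and to C3, which makes it the amide nitrogen of the product. N6 ends up with its methyl group and the double bond to C2, and across that double bond the methyl group on N6 stands trans to N7.

The zero of every barrier is the reactant at its lowest located minimum; every barrier here is an electronic energy at B3LYP-D3(BJ)/def2-SVP; the structures are the gas-phase ones throughout, and a solvent model is laid on them in single-point calculations. In the gas phase this step's barrier is 27.2 kcal/mol; in a conductor-like polarizable continuum model of acetonitrile it is 24.0 kcal/mol; the shift with the change of medium is -3.2 kcal/mol. Across the 86 steps counted in this class, eight of ten shifts lie from -3.8 kcal/mol to -0.8 kcal/mol, around a median of -2.1 kcal/mol; this step, itself counted, lies within that span. With a further step of the class in view, to get the barrier in the conductor-like model of acetonitrile, take 2.1 kcal/mol off the one in the gas phase, the margin being 1.7 kcal/mol, the farthest that the span runs from its median; what the margin covers is the shift's spread among the counted steps, not a model's error; at 1.7 kcal/mol the margin is over half of the median's 2.1 kcal/mol: the rule says which way the barrier shifts rather than how far. Taking this step as the case, 27.2 kcal/mol less 2.1 kcal/mol is 25.1 kcal/mol; in the conductor-like model of acetonitrile the calculation finds 24.0 kcal/mol; the gap, 1.1 kcal/mol, lies inside the margin; the barrier in the gas phase, left as it is, lies 3.2 kcal/mol from the value computed in the conductor-like model of acetonitrile.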